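The case begins with the drawn structures: `C[N-:6][N+:4]#[C:2]C(F)(F)F.C/[N:7]=[CH:8]/CCC#N>>C[N:6]1[N:4]=[C:2](C(F)(F)F)[N:7](C)[C@H:8]1CCC#N`. Partner A is `C[N-:6][N+:4]#[C:2]C(F)(F)F`, which bears C2, N4 and N6, and partner B is `C/[N:7]=[CH:8]/CCC#N`, which bears N7 and C8. In partner A, C2 carries a trifluoromethyl group and N6 carries a methyl group and the formal negative charge, while N4 stands between them with the formal positive charge. In partner B, N7 carries a methyl group, and C8 carries a hydrogen atom and a chain of two methylene units that ends in a cyano group.

As drawn, from left to right, this step is a 1,3-dipolar cycloaddition of a nitrile imine to an imine.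

Two bonds must form, C2-N7 and N6-C8. In the same step, N7-C8 drops to a single bond and C2-N4 drops to a double bond. The product as drawn holds a ring of five atoms. Three questions remain open. Which of the two new bonds has come further at the saddle point? Which partner gives electrons? How high is the barrier?

Bond orders are Wiberg bond orders in the IAO basis and charges are IAO charges, at B3LYP-D3(BJ)/def2-SVP. The optimised saddle point has 2.03 Å for C2-N7 and 3.38 Å for N6-C8 at the transition state. The product has a C2-N7 distance of 1.40 Å at the product end of the path and an N6-C8 distance of 1.47 Å. Back at the saddle point, the calculation finds a C2-N7 bond order of 0.32 at the transition state and an N6-C8 bond order of 0.02. C2-N7 is further along than N6-C8 at the transition state. In terms of progress, C2-N7 stands at 28% of its change in bond order at the transition state, and N6-C8 stands at 1% of its change in bond order. The bonds already present in the partners show a C2-N4 bond order of 1.87, an N7-C8 bond order of 1.87 and an N6-N4 bond order of 1.55. Over the whole ring, the two forming bonds have made 15% of their change in bond order on average, and the transition state is early.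

On the question of electrons, the frontier orbitals offer one measure: the gap from the HOMO of partner B to the LUMO of partner A at B3LYP-D3(BJ)/def2-SVP, 5.6 eV, is smaller than the gap from the HOMO of partner A to the LUMO of partner B at B3LYP-D3(BJ)/def2-SVP, 6.5 eV. The atomic charges offer another. In partner B, the path has N7 with a charge of -0.26 e at the reactant end of the path and N7 with a charge of -0.15 e at the transition state. In partner A, the path has N6 with a charge of -0.22 e at the reactant end of the path and N6 with a charge of -0.27 e at the transition state.

The height of the saddle point comes next. What follows is free energy (harmonic, 1 M) at ωB97M-V/def2-TZVP on geometries from B3LYP-D3(BJ)/def2-SVP in the gas phase wherever nothing else is named, with each barrier counted from the separated molecules. The calculation arrives at a barrier in free energy (harmonic, 1 M) above the separated molecules at ωB97M-V/def2-TZVP//B3LYP-D3(BJ)/def2-SVP in the gas phase that comes to 13.6 kcal/mol. The step ends with a -49.8 kcal/mol reaction energy in free energy (harmonic, 1 M) between the separate, relaxed molecules of the two sides at ωB97M-V/def2-TZVP//B3LYP-D3(BJ)/def2-SVP in the gas phase.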